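`[Pd+:3](<-[OH:2][B-:1](O)(O)[c:4]1sccc1)(<-[P:6](C(C)(C)C)(C(C)(C)C)c1ccccc1-c1ccccc1)[c:5]1c(OC(C)C)c(sc1OC)C(=O)Nc1nn[nH]n1`

Two aromatic rings take part: the thienyl ring is bonded through C4 to B1, and the substituted thiophene ring is bonded through C5 to Pd3. The step runs `[Pd+:3](<-[OH:2][B-:1](O)(O)[c:4]1sccc1)(<-[P:6](C(C)(C)C)(C(C)(C)C)c1ccccc1-c1ccccc1)[c:5]1c(OC(C)C)c(sc1OC)C(=O)Nc1nn[nH]n1>>[Pd:3](<-[P:6](C(C)(C)C)(c1c(cccc1)-c1ccccc1)C(C)(C)C)([c:4]1sccc1)(<-[OH:2][B:1](O)O)[c:5]1c(OC)sc(C(Nc2nn[nH]n2)=O)c1OC(C)C`. What happens here is a transmetalation from a bound boronate. The phosphine is biphenylyl di-tert-butylphosphine, bound through P6. Pd3 also holds O2, and B1 carries O2 and two further hydroxyl groups. At the start C4 is bound to B1 and already reaches the fourth site on Pd3. The ring at C5 bears an isopropoxy group, a methoxy group and an amide leading to a tetrazole. The neural network potential OrbMol v2 produced both geometries and energies.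

The forecaster took the start for a complex already poised for transfer, with the electron-rich C4 leaning on a cationic, electrophilic Pd3 and its bond to the anionic B1 polarised. From that it judged the barrier small, with most of the cost lying in strain of the small ring through Pd3, O2, B1 and C4 and in tilting that ring as the side-on contact turned into a true sigma bond. The heavy phosphine and the isopropoxy group next to C5 seemed to add only a little. It then reasoned that the step removed a charge separation poorly stabilised in the gas phase and put a strong metal-carbon bond in place of a weak boronate carbon-boron bond, which made the step clearly downhill. Some of that gain it gave back, for placing C4 opposite the strongly donating phosphine and for weakening the contact at O2. An exothermic step suggested to it an early-to-middle saddle point, with the forming bond already fairly short and the breaking bond only partly stretched.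

Barriers start from the first minimum, in gas-phase electronic energy. The computation gives a climb of 9.7 kcal/mol to the saddle point. The barrier rests on one initial conformer. On the barrier the forecaster gave 9.0 kcal/mol, which is 0.7 kcal/mol too low. The potential approximates ωB97M-V with def2-TZVPD. The end lies 1.4 kcal/mol below the start, leaving 11.1 kcal/mol for the reverse step. The guess of -16.0 kcal/mol for the end minus the start ended up 14.6 kcal/mol too low.

The bond Pd3-C4 is completed, and C4-B1 is lost. Pd3-C4 is 2.31 Å in the starting form, 2.13 Å at the top of the barrier and 2.02 Å in the final form. On the forming bond at the saddle point the forecaster offered 2.20 Å, which is 0.07 Å too long. C4-B1 goes from 1.66 Å in the starting form to 2.03 Å at the top of the barrier. The forecast of 1.90 Å for the breaking bond at the saddle point turned out 0.13 Å too short. At the top of the barrier C4 stands opposite P6, and O2 opposite C5. Two readings follow the ring through Pd3, O2, B1 and C4: Pd3-O2 is 2.12 Å in the starting form and 2.15 Å at the top of the barrier, and the angle Pd3-C4-B1 is 86° in the starting form and 78° at the top of the barrier. The boron centre completes the account: at the top of the barrier B1-O2 measures 1.46 Å; it is 1.54 Å in the starting form and 1.39 Å in the final form, and the total of the angles between the oxygens at B1 goes from 331° in the starting form to 344° at the top of the barrier and to 360° in the final form. In the starting form Pd3-P6 is 2.31 Å, at the top of the barrier 2.35 Å, in the final form 2.41 Å. This is a single step of the cycle, from a complex treated as formed.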